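Which hydrogen does the sulfinyl oxygen take from `C[S@:2](=[O:8])[C:10]1([CH2:4]C#N)CCCC[CH2:1]1`, the one beside the cyano group or the one on the ring?

Let us begin with the drawing. The molecule has a six-membered carbon ring. One ring carbon, C10, carries two substituents: a sulfur bearing a methyl group and the oxygen O8, and a methylene carbon, C4, bearing the cyano group. C10 therefore has two kinds of neighbour with hydrogens on them: C4 outside the ring, with the cyano group attached, and C1 inside the ring, with ring carbons on either side.

Path 1 is drawn as `C[S@:2](=[O:8])[C:10]1([CH2:4]C#N)CCCCC1>>C[S:2][OH:8].N#C[CH:4]=[C:10]1CCCCC1`. Here H4-O8 forms, H4-C4 breaks, C10-S2 breaks, S2-O8 drops to a single bond, and C4-C10 rises to a double bond. The products are `CSO` and `N#CC=C1CCCCC1`, with the cyano group on the new double bond. Path 2 is drawn as `C[S@:2](=[O:8])[C:10]1(CC#N)CCCC[CH2:1]1>>C[S:2][OH:8].N#CC[C:10]1=[CH:1]CCCC1`. Here H1-O8 forms, H1-C1 breaks, C10-S2 breaks, S2-O8 drops to a single bond, and C1-C10 rises to a double bond inside the ring. The products are `CSO` and `N#CCC1=CCCCC1`, and the cyano group stays on its methylene carbon. The sulfur fragment is the same on both paths; they part at the carbon that gives up its hydrogen.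

From the structures alone one would expect the cyano group to dominate. The forecaster reasoned that the hydrogen on C4 should be acidified by that group. It expected that charge developing on C4 would be stabilised by the cyano group, and that the new double bond would gain from conjugation with it. The ring hydrogen on C1 was thought to have no such activation, and alkyl substitution on its double bond should help much less. The forecaster judged that path 1 would have the lower barrier and also guessed a size for the gap.

For the energies, unless something else is named, an energy here is an electronic energy at ωB97M-V/def2-TZVP on geometries from B3LYP-D3(BJ)/def2-SVP in the gas phase and a barrier is counted from the reactant at its lowest located minimum. The blind forecast that path 1 would have the lower barrier holds: the barrier in electronic energy above the reactant at its lowest located minimum at ωB97M-V/def2-TZVP//B3LYP-D3(BJ)/def2-SVP in the gas phase on path 1, 29.8 kcal/mol, is lower than that on path 2, 38.1 kcal/mol. Next, the size of the separation: the blind forecast of 5.5 kcal/mol for the gap by which path 1 would lie below the other, both barriers taken in electronic energy above the reactant at its lowest located minimum at ωB97M-V/def2-TZVP//B3LYP-D3(BJ)/def2-SVP in the gas phase, came out 2.8 kcal/mol too small. In the calculation, the barrier in electronic energy above the reactant at its lowest located minimum at ωB97M-V/def2-TZVP//B3LYP-D3(BJ)/def2-SVP in the gas phase of path 1 lies 8.3 kcal/mol below that of path 2. Path 1 is favoured over path 2, of the paths computed.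

Now look at the two transition states. Bond orders are Wiberg bond orders in the IAO basis and charges are IAO charges, at B3LYP-D3(BJ)/def2-SVP. The transition state is central in both paths. Take H4 on its way across: the optimised structure has H4-O8 at 1.26 Å and H4-C4 at 1.34 Å and C10-S2 at 2.39 Å at the transition state of path 1. At the transition state of path 1, H4-O8 and H4-C4 are about equally far along. For H1, the computed structure has H1-O8 at 1.31 Å and H1-C1 at 1.30 Å and C10-S2 at 2.49 Å at the transition state of path 2. At the transition state of path 2, H1-C1 and H1-O8 are about equally far along.

What of the charges? The two paths are about the same in the charge on C10 and the charge on O8, all at the transition state. The sulfur atom comes next. The charge on S2 at the transition state of path 2, 0.59 e, is more negative than that at the transition state of path 1, 0.65 e.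

Turn now to the products. The reaction energy in electronic energy between the separate, relaxed molecules of the two sides at ωB97M-V/def2-TZVP//B3LYP-D3(BJ)/def2-SVP in the gas phase on path 2, 16.5 kcal/mol, is higher than that on path 1, 14.1 kcal/mol. Next comes a second pair of barriers. The barrier in electronic energy above the reactant at its lowest located minimum at B3LYP-D3(BJ)/def2-SVP in the gas phase on path 2, 26.4 kcal/mol, is higher than that on path 1, 18.5 kcal/mol.

The bond left to compare is C10-S2, which breaks on both paths. C10-S2 at the transition state of path 1, 2.39 Å, is shorter than that bond at the transition state of path 2, 2.49 Å. Does that distance go along with the barrier in this pair? In this pair the lower barrier in electronic energy above the reactant at its lowest located minimum at ωB97M-V/def2-TZVP//B3LYP-D3(BJ)/def2-SVP in the gas phase goes with the shorter C10-S2 distance at the transition state.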